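The forecaster's first thought on seeing this drawing went to the ends that meet: `[CH2:2]=[N+:1]=[N-:8].CO[C:5]#[C:7]C>>CO[C:5]1=[C:7](C)[N:8]=[N:1][CH2:2]1`.

The step drawn here, read from left to right, is a 1,3-dipolar cycloaddition of a diazo compound to an alkyne.

Partner A is `[CH2:2]=[N+:1]=[N-:8]`, which bears N1, C2 and N8, and partner B is `C[C:7]#[C:5]OC`, which bears C5 and C7.

I read the drawing before anything else. Two bonds form: C2-C5 and N8-C7. The methoxy group sits on C5 and the methyl group on C7. C2-N1 drops to a single bond, and C5-C7 drops to a double bond. The product ring has five atoms.

Now the forecaster's reasoning, step by step. The forecaster reasoned that C2 would be the electron-rich end of partner A. It expected the oxygen to push electron density into C7 and to leave C5 comparatively poor. The forecaster concluded that C2 should pair with C5 in the strongest interaction. C2-C5 should then be the shorter bond at the transition state, and N8-C7 should stay longer since N8 would be a poor nucleophile. The forecaster argued that bending the alkyne toward the ring would cost energy. It expected the methoxy group to make partner B a weaker acceptor. It reasoned that bringing two molecules together would add an entropy cost. The forecaster concluded that all three should push the barrier up. The forecaster judged that the transition state would be early, with both bonds still long.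

That is the forecast. I turn to the calculation and take one item at a time.

Is there a real saddle point? Yes: the saddle point carries a single imaginary frequency of 456i cm-1. Along the path the bonds change in one stage.

I start with the carbon pair. The optimised structure has a C2-C5 distance of 2.18 Å at the transition state. The forecast of 2.15 Å for C2-C5 turned out 0.03 Å too short, which counts as a hit.

Then the nitrogen-carbon pair. Here the structure shows an N8-C7 distance of 2.50 Å. The forecast of 2.45 Å for N8-C7 turned out 0.05 Å too short, which counts as a hit.

For scale I need the finished ring. It has a C2-C5 distance of 1.50 Å at the product end of the path and an N8-C7 distance of 1.43 Å.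

Distances alone leave the electrons out, so I go to the bond orders. The bond orders are of Wiberg's kind, in the IAO basis and the charges are IAO charges, at B3LYP-D3(BJ)/def2-SVP. The new bonds stand at a bond order of 0.30 for C2-C5 at the transition state and a bond order of 0.20 for N8-C7. The old bonds of the partners stand at a bond order of 1.32 for C2-N1, a bond order of 2.44 for C5-C7 and a bond order of 2.33 for N1-N8.

How far have the new bonds come? C2-C5 has made 30% of its change in bond order, and N8-C7 has made 18% of its change in bond order. I also note a synchronicity of 0.76 at the transition state. The two forming bonds have made 24% of their change in bond order on average at the transition state. On the place of the saddle point along the path: the blind forecast that the transition state would be early holds: this is an early transition state.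

What does the motion over the saddle look like? C2-C5 makes up 71% of the stretching of the two forming bonds in the imaginary mode, and N8-C7 makes up 29% of the stretching of the two forming bonds in the imaginary mode.

Next I pair the frontier orbitals across the partners. The gap from the HOMO of partner B to the LUMO of partner A at B3LYP-D3(BJ)/def2-SVP, 4.8 eV, is smaller than the gap from the HOMO of partner A to the LUMO of partner B at B3LYP-D3(BJ)/def2-SVP, 7.6 eV.

Where does the charge go? Partner A has given up 0.12 e of charge at the transition state, and partner B has taken up 0.12 e of charge at the transition state. At one atom I can follow it: the path starts from C2 with a charge of -0.42 e at the reactant end of the path and reaches C2 with a charge of -0.29 e at the transition state.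

Energies remain, and I need the convention before I touch them. The setting, unless another is named: free energy (harmonic, 1 M), ωB97M-V/def2-TZVP//B3LYP-D3(BJ)/def2-SVP, the gas phase, with a barrier measured from the separated molecules.

Across the whole step the calculation has a -47.6 kcal/mol reaction energy at ωB97M-V/def2-TZVP//B3LYP-D3(BJ)/def2-SVP in the gas phase, in free energy (harmonic, 1 M), between the separate, relaxed molecules of the two sides.

Last comes the climb to the saddle point. One set of structures, the saddle point and the minima on both sides as optimised at B3LYP-D3(BJ)/def2-SVP, gives a barrier in free energy (harmonic, 1 M) above the separated molecules in the gas phase of 25.1 kcal/mol at B3LYP-D3(BJ)/def2-SVP, 27.3 kcal/mol at M06-2X/6-311+G(d,p), 25.9 kcal/mol at M06-2X/6-31G(d), 28.1 kcal/mol at ωB97X-D/def2-SVP and 27.9 kcal/mol at ωB97M-V/def2-TZVP. The blind forecast of 25.0 kcal/mol for the barrier in free energy (harmonic, 1 M) above the separated molecules at ωB97M-V/def2-TZVP//B3LYP-D3(BJ)/def2-SVP in the gas phase turned out 2.9 kcal/mol too low.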